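As drawn, the reactant `[CH2:1]=[CH:2]/[CH:6]=[C:9](\[CH:5]=[CH2:8])N(C)C(C)=O` is an open chain of three conjugated carbon-carbon double bonds. The middle one, C6-C9, carries on C9 the nitrogen of an amide group, which itself bears a methyl group and an acetyl group. C9 is also bonded to C5, the inner carbon of a vinyl group whose methylene end is C8. On the other side, C6 is bonded to C2, and C2 ends in the methylene carbon C1. The amide nitrogen is thus attached to a reacting atom, while the two chain ends C1 and C8 carry only hydrogen.

The product `CC(=O)N(C)[C:9]1=[CH:5][CH2:8][CH2:1][CH:2]=[CH:6]1` is a six-membered carbocycle with two double bonds, and the amide group is still on C9. Comparing the two drawings gives the bookkeeping of the step. C1-C8 forms and closes the ring. C1-C2, C6-C9 and C5-C8 each drop to a single bond, while C2-C6 and C9-C5 each rise to a double bond. No atom leaves the molecule and no bond breaks.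

The saddle point and the minima on both sides were optimised at B3LYP-D3(BJ)/def2-SVP; every other level enters as a single point on those geometries. How high is the barrier of this ring closure, and how much does the number depend on the level named with it? As a convention, energies are given in electronic energy at B3LYP-D3(BJ)/def2-SVP in the gas phase, unless something else is named, and a barrier is counted from the reactant at its lowest located minimum.

The shifts come before the barriers. With the change of basis set kept small, going from B3LYP-D3(BJ)/def2-SVP to PBE0-D3(BJ)/def2-SVP//B3LYP-D3(BJ)/def2-SVP, in electronic energy in the gas phase, lowers the barrier, counted from the reactant at its lowest located minimum, by 1.6 kcal/mol. Turning to the next level, going from B3LYP-D3(BJ)/def2-SVP to M06-2X/6-31G(d)//B3LYP-D3(BJ)/def2-SVP, in electronic energy in the gas phase, raises the barrier, counted from the reactant at its lowest located minimum, by 1.2 kcal/mol. For the same family with the other basis set, going from B3LYP-D3(BJ)/def2-SVP to M06-2X/def2-TZVP//B3LYP-D3(BJ)/def2-SVP, in electronic energy in the gas phase, raises the barrier, counted from the reactant at its lowest located minimum, by 2.3 kcal/mol. Finally, going from B3LYP-D3(BJ)/def2-SVP to ωB97X-D/def2-TZVP//B3LYP-D3(BJ)/def2-SVP, in electronic energy in the gas phase, raises the barrier, counted from the reactant at its lowest located minimum, by 2.8 kcal/mol.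

What does the ring closure give back in energy? At the geometry's own level the calculation finds a reaction energy of -16.7 kcal/mol in electronic energy between the separate, relaxed molecules of the two sides at B3LYP-D3(BJ)/def2-SVP in the gas phase. The single points yield a reaction energy of -22.4 kcal/mol in electronic energy between the separate, relaxed molecules of the two sides at PBE0-D3(BJ)/def2-SVP//B3LYP-D3(BJ)/def2-SVP in the gas phase and a reaction energy of -20.3 kcal/mol in electronic energy between the separate, relaxed molecules of the two sides at M06-2X/6-31G(d)//B3LYP-D3(BJ)/def2-SVP in the gas phase. The two remaining levels yield a reaction energy of -17.5 kcal/mol in electronic energy between the separate, relaxed molecules of the two sides at M06-2X/def2-TZVP//B3LYP-D3(BJ)/def2-SVP in the gas phase and a reaction energy of -19.0 kcal/mol in electronic energy between the separate, relaxed molecules of the two sides at ωB97X-D/def2-TZVP//B3LYP-D3(BJ)/def2-SVP in the gas phase.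

As for the barriers themselves, on the geometries optimised at B3LYP-D3(BJ)/def2-SVP, the saddle point's and those of the minima on both sides, the barrier in electronic energy above the reactant at its lowest located minimum in the gas phase comes to 27.7 kcal/mol at B3LYP-D3(BJ)/def2-SVP, 28.9 kcal/mol at M06-2X/6-31G(d), 30.0 kcal/mol at M06-2X/def2-TZVP, 26.2 kcal/mol at PBE0-D3(BJ)/def2-SVP and 30.5 kcal/mol at ωB97X-D/def2-TZVP.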